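`Fc1ccc([C:8]#[N+:9][O-:7])cc1.FC(F)(F)[C:2]#[C:4]C(F)(F)F`

The ring to watch is made of C8, N9, O7, C4 and C2, in `Fc1ccc([C:8]#[N+:9][O-:7])cc1.FC(F)(F)[C:2]#[C:4]C(F)(F)F>>Fc1ccc(-[c:8]2[n:9][o:7][c:4](C(F)(F)F)[c:2]2C(F)(F)F)cc1`. C8 carries the fluorine-bearing benzene ring and is bound to N9, and N9 is bound to O7. C2 and C4 are the alkyne carbons, each bearing a trifluoromethyl group. C8-C2 and O7-C4 are the two new bonds, and at the saddle point the reacting atoms form a ring of five atoms. The step drawn here, read from left to right, is a 1,3-dipolar cycloaddition of a nitrile oxide to an alkyne.

What has to be known before any barrier for this step can be read? To begin with, where the structures come from: the saddle point and the minima on both sides were optimised at B3LYP-D3(BJ)/def2-SVP, and every other level here is a single point on those structures. Then the convention for the energies. The setting, unless another is named: electronic energy, B3LYP-D3(BJ)/def2-SVP, the gas phase, with a barrier measured from the separated molecules.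

How far does the barrier differ when another level supplies the energy? And how high is it at each level?

Take the differences one at a time. The first single point keeps the functional of the geometry's own level and has another basis set: from B3LYP-D3(BJ)/def2-SVP to B3LYP-D3(BJ)/6-31G(d)//B3LYP-D3(BJ)/def2-SVP the barrier, counted from the separated molecules, falls by 1.2 kcal/mol; both barriers are in electronic energy in the gas phase. The second keeps the basis set of the geometry's own level and has another functional: from B3LYP-D3(BJ)/def2-SVP to ωB97X-D/def2-SVP//B3LYP-D3(BJ)/def2-SVP the barrier, counted from the separated molecules, rises by 3.3 kcal/mol; both barriers are in electronic energy in the gas phase. The third keeps the functional of the second and has another basis set: from B3LYP-D3(BJ)/def2-SVP to ωB97X-D/def2-TZVP//B3LYP-D3(BJ)/def2-SVP the barrier, counted from the separated molecules, rises by 7.3 kcal/mol; both barriers are in electronic energy in the gas phase. Another functional enters with the fourth: from B3LYP-D3(BJ)/def2-SVP to PBE0-D3(BJ)/def2-TZVP//B3LYP-D3(BJ)/def2-SVP the barrier, counted from the separated molecules, rises by 3.6 kcal/mol; both barriers are in electronic energy in the gas phase. The fifth brings one further functional: from B3LYP-D3(BJ)/def2-SVP to M06-2X/def2-TZVP//B3LYP-D3(BJ)/def2-SVP the barrier, counted from the separated molecules, rises by 6.9 kcal/mol; both barriers are in electronic energy in the gas phase.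

A difference still leaves the barrier itself open. Which barrier stands behind each shift? The reference is a barrier of 4.4 kcal/mol above the separated molecules, in electronic energy at B3LYP-D3(BJ)/def2-SVP in the gas phase. The first single point gives a barrier of 3.2 kcal/mol above the separated molecules, in electronic energy at B3LYP-D3(BJ)/6-31G(d)//B3LYP-D3(BJ)/def2-SVP in the gas phase. The second brings a barrier of 7.7 kcal/mol above the separated molecules, in electronic energy at ωB97X-D/def2-SVP//B3LYP-D3(BJ)/def2-SVP in the gas phase. With the third, the saddle point carries a barrier of 11.7 kcal/mol above the separated molecules, in electronic energy at ωB97X-D/def2-TZVP//B3LYP-D3(BJ)/def2-SVP in the gas phase. The fourth yields a barrier of 8.0 kcal/mol above the separated molecules, in electronic energy at PBE0-D3(BJ)/def2-TZVP//B3LYP-D3(BJ)/def2-SVP in the gas phase. The fifth gives the step a barrier of 11.3 kcal/mol above the separated molecules, in electronic energy at M06-2X/def2-TZVP//B3LYP-D3(BJ)/def2-SVP in the gas phase.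

One question remains: what separates the two ends of the path? Starting again from the reference, the calculation has a reaction energy of -84.9 kcal/mol between the separate, relaxed molecules of the two sides, in electronic energy at B3LYP-D3(BJ)/def2-SVP in the gas phase. The first single point brings a reaction energy of -88.6 kcal/mol between the separate, relaxed molecules of the two sides, in electronic energy at B3LYP-D3(BJ)/6-31G(d)//B3LYP-D3(BJ)/def2-SVP in the gas phase. The second yields a reaction energy of -91.3 kcal/mol between the separate, relaxed molecules of the two sides, in electronic energy at ωB97X-D/def2-SVP//B3LYP-D3(BJ)/def2-SVP in the gas phase. For the third, the figure is a reaction energy of -83.7 kcal/mol between the separate, relaxed molecules of the two sides, in electronic energy at ωB97X-D/def2-TZVP//B3LYP-D3(BJ)/def2-SVP in the gas phase. The fourth supplies a reaction energy of -86.4 kcal/mol between the separate, relaxed molecules of the two sides, in electronic energy at PBE0-D3(BJ)/def2-TZVP//B3LYP-D3(BJ)/def2-SVP in the gas phase. The fifth closes the series with a reaction energy of -83.6 kcal/mol between the separate, relaxed molecules of the two sides, in electronic energy at M06-2X/def2-TZVP//B3LYP-D3(BJ)/def2-SVP in the gas phase.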